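The question is how high the barrier of the step below stands at three levels of theory, and how far the number differs from level to level.

On the reactant side of `CC/[C:1](=[CH:3]\CCC[CH:9]=[CH2:4])[CH:2]=[CH2:5]>>CC[C:1]1=[CH:2][CH2:5][CH2:4][C@@H:9]2CCC[C@@H:3]21`, an ethyl group sits on C1, next to the two reacting double bonds C3-C1 and C2-C5. A chain of three methylene groups runs from C3 to C9, and C9 carries the terminal double bond C9-C4. Two bonds form, C3-C9 and C5-C4. C3-C1, C2-C5 and C9-C4 each drop to a single bond, and C1-C2 rises to a double bond. The ethyl group stays on C1. The product has a six-membered ring of C1, C2, C5, C4, C9 and C3, which shares C3-C9 with a five-membered ring.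

As drawn, from left to right, this step is an intramolecular Diels-Alder reaction.

The saddle point and the minima on both sides were optimised at B3LYP-D3(BJ)/def2-SVP, and the other two levels are single points on those geometries. At the saddle point the ring fusion is cis. What does each level give for the barrier and for the reaction energy? By how much does each single-point barrier differ from the barrier at the geometry's own level?

Unless something else is named, barriers are counted from the reactant at its lowest located minimum and given in electronic energy, in the gas phase, at B3LYP-D3(BJ)/def2-SVP. The step has a barrier that comes to 24.4 kcal/mol above the reactant at its lowest located minimum, in electronic energy at B3LYP-D3(BJ)/def2-SVP in the gas phase. The first single-point level keeps the same functional with another basis set and yields a barrier that comes to 26.6 kcal/mol above the reactant at its lowest located minimum, in electronic energy at B3LYP-D3(BJ)/def2-TZVP//B3LYP-D3(BJ)/def2-SVP in the gas phase. The second single-point level uses another functional and yields a barrier that comes to 28.1 kcal/mol above the reactant at its lowest located minimum, in electronic energy at ωB97X-D/def2-SVP//B3LYP-D3(BJ)/def2-SVP in the gas phase.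

Now the reaction energies. For the whole step, from the open chain to the two rings, the calculation finds a reaction energy that comes to -35.8 kcal/mol between the reactant and the product, each at its lowest located minimum, in electronic energy at B3LYP-D3(BJ)/def2-SVP in the gas phase. The first single-point level yields a reaction energy that comes to -30.0 kcal/mol between the reactant and the product, each at its lowest located minimum, in electronic energy at B3LYP-D3(BJ)/def2-TZVP//B3LYP-D3(BJ)/def2-SVP in the gas phase. Next comes a reaction energy that comes to -44.0 kcal/mol between the reactant and the product, each at its lowest located minimum, in electronic energy at ωB97X-D/def2-SVP//B3LYP-D3(BJ)/def2-SVP in the gas phase.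

What separates the barriers, level by level? With B3LYP-D3(BJ)/def2-SVP as the reference, B3LYP-D3(BJ)/def2-TZVP//B3LYP-D3(BJ)/def2-SVP gives a barrier, counted from the reactant at its lowest located minimum, that is 2.2 kcal/mol higher, in electronic energy in the gas phase. For the second single-point level, with B3LYP-D3(BJ)/def2-SVP as the reference, ωB97X-D/def2-SVP//B3LYP-D3(BJ)/def2-SVP gives a barrier, counted from the reactant at its lowest located minimum, that is 3.7 kcal/mol higher, in electronic energy in the gas phase. Outside that comparison, ωB97M-V/def2-TZVP, which benchmarks usually find more accurate, gives this step a barrier of 29.2 kcal/mol and a reaction energy of -38.7 kcal/mol on the same geometries.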